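Which bonds have to be made and broken in `CCOC(=O)C/[C:6]([CH2:2]C(=O)OCC)=[O+:8]/[O-:3]>>CCOC(=O)C/[C:6](=[CH:2]\C(=O)OCC)[O:8][OH:3]`? The bond H2-O3 has to form, and the bond H2-C2 has to break.

The step drawn here, read from left to right, is a 1,4-shift of a hydrogen from the syn alkyl group of a carbonyl oxide to its end oxygen.

What is the reactant? It is a carbonyl oxide built around C6, which is double-bonded to O8. O8 carries a formal positive charge, and O3, singly bonded to O8, carries a formal negative charge.

What sits on C6 besides O8? It bears two methylene carbons, and each of them carries an ethyl ester group, so the two arms are alike in constitution. C2 is the syn carbon of the pair.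

What sits at the carbon that gives up the hydrogen? C2 is bonded to C6, to the carbonyl carbon of its ester group, to H2 and to one further hydrogen.

What is new in the product? C2-C6 rises to a double bond, and C6-O8 drops to a single bond. O3 now bears the former H2, which makes a hydroperoxy group on C6, attached through O8. C2 now bears a single hydrogen beside its ester group, and no formal charge remains.

What shape does the saddle point take? It is s-cis: the non-reacting carbonyl group on C2 has its oxygen on the same side of its bond to C2 as the forming double bond C2-C6.

Geometries from B3LYP-D3(BJ)/def2-SVP; on them electronic energies in the gas phase, barriers from the reactant at its lowest located minimum. 11.8 kcal/mol at B3LYP-D3(BJ)/def2-SVP, 13.1 kcal/mol at B3LYP-D3(BJ)/def2-TZVP: this step's barrier moves by +1.3 kcal/mol between the two. In its class, 52 steps computed alike, the same change comes to +1.3 kcal/mol in the median and to between +0.6 kcal/mol and +1.8 kcal/mol in eight of ten: this step lies inside that span. With the median of the class added, the barrier at B3LYP-D3(BJ)/def2-SVP met the one at B3LYP-D3(BJ)/def2-TZVP within 0.7 kcal/mol in eight of ten or more of the counted steps; the same sum and allowance serve for a next step computed alike. Left as it stands, this step's 11.8 kcal/mol at B3LYP-D3(BJ)/def2-SVP lies 1.3 kcal/mol from its barrier at B3LYP-D3(BJ)/def2-TZVP; once the median is added the distance is 0.0 kcal/mol (the sum: 13.1 kcal/mol): within the allowance. The 52 steps counted include this step.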